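At the reactant end of the path, before any bond has started to change, the molecule is the beta-lactone `O=[C:7]1[CH2:3][C@@H:2](C(F)(F)F)[O:5]1`. The step as drawn, with its reacting atoms labelled, runs `O=[C:7]1[CH2:3][C@@H:2](C(F)(F)F)[O:5]1>>O=[C:7]=[CH2:3].FC(F)(F)[CH:2]=[O:5]`. The step drawn here, read from left to right, is a [2+2] cycloreversion of a beta-lactone to a ketene and a carbonyl compound.

Take the reactant atom by atom. Its ring holds four atoms, C7, C3, C2 and O5, joined in that order, with O5 closing back onto C7. C7 is the carbonyl carbon of the lactone: it carries a doubly bonded oxygen outside the ring and is joined to C3 and to the ring oxygen O5. C3 is a methylene carbon with two hydrogens, and it links C7 to C2. C2 carries one hydrogen and the trifluoromethyl group, and it is joined to C3 and O5, so it is the one stereocentre of the molecule as drawn. O5 carries nothing beyond its two ring bonds.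

The substituents at the reacting atoms are therefore few. The trifluoromethyl group sits directly on C2, the carbon that bears the ring oxygen. The carbonyl oxygen sits on C7, and C3 carries hydrogens alone.

Now read the drawing from left to right. Two ring bonds break, and they share no atom: C3-C2 breaks, and O5-C7 breaks. The other two ring bonds stay in place and change their order: C3-C7 rises to a double bond, and C2-O5 rises to a double bond. No pair of atoms becomes newly bonded, and no hydrogen moves. The ring thus comes apart into two molecules, neither of which holds a ring.

One of them is the ketene `[CH2:3]=[C:7]=O`, made up of C7, its carbonyl oxygen and C3 with both its hydrogens. C7 now has two double bonds, one to its oxygen and one to the methylene carbon. The other is the aldehyde `[O:5]=[CH:2]C(F)(F)F`, made up of C2 and O5. C2 keeps its hydrogen and the trifluoromethyl group, and it is no longer a stereocentre.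

How far a bond has come means the share that it has made of its change in Wiberg bond order between the path's two ends; energies are electronic, at B3LYP-D3(BJ)/def2-SVP, in the gas phase, counted from the minimum at the reactant end of the path. This step's barrier is 56.9 kcal/mol and its reaction energy +33.5 kcal/mol. The saddle point has C3-C2 at 2.02 Å (bond order 0.45) and O5-C7 at 2.05 Å (bond order 0.26). On the mean the two breaking bonds have come 65% of their way at the saddle point; the 143 steps of its class computed alike show a median of 62%, eight of ten between 55% and 68%: this step lies inside that span. These steps split at their median reaction energy, +25.4 kcal/mol: the less uphill half has its saddle points at a median of 57%, the other half at 65%: in this class the bonds have come less far at the saddle points of the less uphill steps; this step is of the more uphill half. Its class beside two others computed alike, in the order of their median reaction energies; each gives that median and the median of how far the bonds have come at the saddle points: 410 steps of the kind a 1,3-dipolar cycloaddition of a nitrile sulfide to an alkene: -33.6 kcal/mol, 27%; 165 steps of the kind a hetero-Diels-Alder reaction of a heterodiene with an alkene: -29.0 kcal/mol, 35%; this step's own class, 143 steps: +25.4 kcal/mol, 62%. Eight of ten or more of the steps of this step's class keep within 7 points of its median; allow for as much on a next step of the class; less far the less uphill that next step is. At the more reliable ωB97M-V/def2-TZVP the median reaction energy for the 1,3-dipolar cycloaddition of a nitrile sulfide to an alkene would be about -44 kcal/mol in place of -33.6 kcal/mol.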